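Bonds to make and break in `FC(F)(F)[c:8]1nc[cH:7][n:5][n:9]1.Clc1ccccc1C[C:3]#[CH:2]>>FC(F)(F)[c:8]1nc[cH:7][cH:2][c:3]1Cc1ccccc1Cl.[N:5]#[N:9]`: C8-C3 and C7-C2 form, C8-N9 and N5-C7 break. Reading the drawing, the six-membered ring on the left carries the trifluoromethyl group on C8, and N5 and N9 are bonded to each other in that ring. In the alkyne, C2 carries a hydrogen and C3 carries a methylene linked to the chlorinated benzene ring. N5 and N9 leave as dinitrogen. The new six-membered ring is a pyridine ring that contains C8, C7, C2 and C3.

As drawn, from left to right, this step is a Diels-Alder reaction of a triazine or pyridazine with an alkyne in which dinitrogen leaves in the same kinetic step. From the saddle point the path followed at this level leads down to the aromatic ring and dinitrogen and passes the bicyclic adduct's geometry without stopping at a minimum.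

The saddle point and the minima on both sides were optimised at B3LYP-D3(BJ)/def2-SVP, and every other level in these notes is a single point on those structures. Open questions for later me: how high is the barrier at each level, what is the reaction energy, and how far does each level sit from the geometry's own? Convention for these notes: unless something else is named, an energy here is an electronic energy at B3LYP-D3(BJ)/def2-SVP in the gas phase and a barrier is counted from the separated molecules.

Starting at home, the calculation gives a 16.7 kcal/mol barrier above the separated molecules, in electronic energy at B3LYP-D3(BJ)/def2-SVP in the gas phase. For the overall change, my note reads a reaction energy of -103.5 kcal/mol between the separate, relaxed molecules of the two sides, in electronic energy at B3LYP-D3(BJ)/def2-SVP in the gas phase.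

Now keep the functional and swap the basis set, which brings in B3LYP-D3(BJ)/6-31G(d). On those geometries the result is a 15.6 kcal/mol barrier above the separated molecules, in electronic energy at B3LYP-D3(BJ)/6-31G(d)//B3LYP-D3(BJ)/def2-SVP in the gas phase. Its overall change is a reaction energy of -103.5 kcal/mol between the separate, relaxed molecules of the two sides, in electronic energy at B3LYP-D3(BJ)/6-31G(d)//B3LYP-D3(BJ)/def2-SVP in the gas phase. As a shift, going from B3LYP-D3(BJ)/def2-SVP to B3LYP-D3(BJ)/6-31G(d)//B3LYP-D3(BJ)/def2-SVP, in electronic energy in the gas phase, lowers the barrier, counted from the separated molecules, by 1.1 kcal/mol.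

What about PBE0-D3(BJ)/def2-TZVP? On the same geometries this one comes to an 18.3 kcal/mol barrier above the separated molecules, in electronic energy at PBE0-D3(BJ)/def2-TZVP//B3LYP-D3(BJ)/def2-SVP in the gas phase. The two sides differ by a reaction energy of -102.0 kcal/mol between the separate, relaxed molecules of the two sides, in electronic energy at PBE0-D3(BJ)/def2-TZVP//B3LYP-D3(BJ)/def2-SVP in the gas phase. Write the shift next to it: going from B3LYP-D3(BJ)/def2-SVP to PBE0-D3(BJ)/def2-TZVP//B3LYP-D3(BJ)/def2-SVP, in electronic energy in the gas phase, raises the barrier, counted from the separated molecules, by 1.6 kcal/mol.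

Next functional, M06-2X/6-311+G(d,p): what comes out? On the same geometries there is a 20.1 kcal/mol barrier above the separated molecules, in electronic energy at M06-2X/6-311+G(d,p)//B3LYP-D3(BJ)/def2-SVP in the gas phase. Beside that goes a reaction energy of -104.4 kcal/mol between the separate, relaxed molecules of the two sides, in electronic energy at M06-2X/6-311+G(d,p)//B3LYP-D3(BJ)/def2-SVP in the gas phase. For the shift, going from B3LYP-D3(BJ)/def2-SVP to M06-2X/6-311+G(d,p)//B3LYP-D3(BJ)/def2-SVP, in electronic energy in the gas phase, raises the barrier, counted from the separated molecules, by 3.4 kcal/mol.

Two levels remain, and ωB97M-V/def2-TZVP comes up now. The calculation arrives at a 22.2 kcal/mol barrier above the separated molecules, in electronic energy at ωB97M-V/def2-TZVP//B3LYP-D3(BJ)/def2-SVP in the gas phase. The overall change here is a reaction energy of -104.3 kcal/mol between the separate, relaxed molecules of the two sides, in electronic energy at ωB97M-V/def2-TZVP//B3LYP-D3(BJ)/def2-SVP in the gas phase. In shift form, going from B3LYP-D3(BJ)/def2-SVP to ωB97M-V/def2-TZVP//B3LYP-D3(BJ)/def2-SVP, in electronic energy in the gas phase, raises the barrier, counted from the separated molecules, by 5.5 kcal/mol.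

And ωB97X-D/6-311+G(d,p), the final entry? On those geometries it yields a 22.4 kcal/mol barrier above the separated molecules, in electronic energy at ωB97X-D/6-311+G(d,p)//B3LYP-D3(BJ)/def2-SVP in the gas phase. For the two sides I note a reaction energy of -104.6 kcal/mol between the separate, relaxed molecules of the two sides, in electronic energy at ωB97X-D/6-311+G(d,p)//B3LYP-D3(BJ)/def2-SVP in the gas phase. The closing shift: going from B3LYP-D3(BJ)/def2-SVP to ωB97X-D/6-311+G(d,p)//B3LYP-D3(BJ)/def2-SVP, in electronic energy in the gas phase, raises the barrier, counted from the separated molecules, by 5.7 kcal/mol.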